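What are the barrier and the transition state of the step `COC(=O)c1ccc([C:5]([C:6](C)=[CH2:9])=[N+:4]=[N-:3])cc1>>COC(=O)c1ccc([C:5]2=[C:6](C)[CH2:9][N:3]=[N:4]2)cc1`?

The forecaster thought of conjugation at once: the ester-bearing aryl ring on C5 should keep negative charge delocalised from the diazo carbon. Such delocalisation should stabilise the reactant and should make C5 reluctant to lose its conjugation. The barrier should therefore stand above that of a vinyl diazo compound without the aryl group. The forecaster expected that the closure would have to bend the nearly linear diazo unit and rotate the vinyl group into the plane. That bending and rotation would be the main work paid for in the barrier. The forecaster pictured a long new bond developing during this motion. It reasoned that the new bond would be stretched well beyond a normal single bond at the transition state and would be clearly engaged. The forecaster judged that the reaction would be exothermic and would need substantial reorganisation of the conjugated system, so the transition state should be central.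

The step drawn here, read from left to right, is a 1,5-electrocyclisation of a vinyldiazo compound to a 3H-pyrazole. The structures give the frame for the answer. C5 carries the diazo nitrogens N4 and N3 and the aryl ring with its ester group, and C6 carries the methyl group and links C5 to C9, the methylene end of the alkene. The drawing has one bond that forms, C9-N3. In the same step C6-C5 rises to a double bond and C9-C6 and C5-N4 drop to single bonds, while N4-N3 is drawn double on both sides. The product holds a five-membered ring.

Energies come next. What follows is electronic energy at ωB97M-V/def2-TZVP on geometries from B3LYP-D3(BJ)/def2-SVP in the gas phase wherever nothing else is named, with each barrier counted from the reactant at its lowest located minimum. For the balance of the whole step, the calculation has a -16.2 kcal/mol reaction energy in electronic energy between the separate, relaxed molecules of the two sides at ωB97M-V/def2-TZVP//B3LYP-D3(BJ)/def2-SVP in the gas phase. The height of the step comes out as a barrier of 25.1 kcal/mol in electronic energy above the reactant at its lowest located minimum at ωB97M-V/def2-TZVP//B3LYP-D3(BJ)/def2-SVP in the gas phase. The blind forecast of 22.0 kcal/mol for the barrier in electronic energy above the reactant at its lowest located minimum at ωB97M-V/def2-TZVP//B3LYP-D3(BJ)/def2-SVP in the gas phase lies 3.1 kcal/mol under the calculated value.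

The geometry of the new bond is the next question. For scale, the computed path ends with a C9-N3 distance of 1.46 Å at the product end of the path. The saddle point itself has a C9-N3 distance of 2.20 Å at the transition state. The forecast of 2.15 Å for C9-N3 is 0.05 Å shorter than the calculated value and counts as a hit.

What remains is the electronic description of that saddle point. Bond orders are Wiberg bond orders in the IAO basis and charges are IAO charges, at B3LYP-D3(BJ)/def2-SVP. Charges at the two ends of the forming bond come in pairs. The calculation sets a charge of -0.31 e on C9 at the reactant end of the path beside a charge of -0.34 e on C9 at the transition state. The nitrogen end has a charge of -0.11 e on N3 at the reactant end of the path beside a charge of -0.08 e on N3 at the transition state.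

How far have the bonds come? The optimised saddle point has a C9-N3 bond order of 0.42. C9-N3 has covered 38% of the way to its product bond order. The neighbouring bonds of the ring stand at a C6-C5 bond order of 1.32, a C9-C6 bond order of 1.46 and an N4-N3 bond order of 2.12. The path has a single stage. Concerning the place of the saddle point along that path, the blind forecast that the transition state would be central does not hold: the saddle point is early.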